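What the forecaster could see was the pair of drawn structures, `C=C[NH+:1]([O-:7])[CH:6]=C` and `C=C[NH:1][O:7][CH:6]=C`, the list of bonds that change, and the level and medium of the calculation. What lay out of its sight was every calculated number: every energy, every length, every bond order. The drawing itself says a good deal. In the reactant N1 carries a formal positive charge and is bonded to O7, which carries the formal negative charge, to a hydrogen, and to two vinyl groups, one of them through C6. In the product C6 sits on O7, and both formal charges are gone. The C6-O7 bond forms and the N1-C6 bond breaks in the same step, and N1 stays bonded to O7 on both sides, so the reacting atoms N1, C6 and O7 make up a ring of three atoms.

From this the forecaster reasoned toward a barrier. It expected a costly shift, because the migrating carbon would have to be bonded at once to two atoms rich in lone pairs within a tight triangle. The lone pair developing on nitrogen was expected to point poorly toward the new bond. The forecaster thought that the vinyl group would ease the shift relative to an alkyl group, and that its pi system could take up the incoming oxygen while the old bond to nitrogen was still partly there. The second vinyl group on nitrogen was expected to help by conjugation. On geometry, the forecaster argued that the bridged triangle should force both partial bonds to be long and alike in length. On the look of the transition state, the forecaster judged that the release of energy should push it toward the reactant side in charge transfer, but that the geometry should pull it back, and its guess was a central one.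

The geometry comes before the energies. The optimised reactant has N1-C6 at 1.47 Å at the reactant end of the path, and the saddle point has N1-C6 at 1.59 Å at the transition state. On this bond, the forecast of 1.85 Å for N1-C6 came out 0.26 Å too long. The other partial bond of the triangle is found with C6-O7 at 1.69 Å, against C6-O7 at 1.37 Å at the product end of the path. The blind forecast of 1.95 Å for C6-O7 at the transition state came out 0.26 Å too long.

The height of the climb needs a convention: energies are given in electronic energy at M06-2X/def2-TZVP//B3LYP-D3(BJ)/def2-SVP in the gas phase, unless something else is named, and a barrier is counted from the minimum at the reactant end of the path. With the saddle point and the minima on both sides kept as optimised at B3LYP-D3(BJ)/def2-SVP, the barrier in electronic energy above the minimum at the reactant end of the path in the gas phase comes to 27.3 kcal/mol at B3LYP-D3(BJ)/def2-SVP, 30.1 kcal/mol at ωB97M-V/def2-TZVP and 30.0 kcal/mol at M06-2X/def2-TZVP. As for the height at the last of these levels, the blind forecast of 36.0 kcal/mol for the barrier in electronic energy above the minimum at the reactant end of the path at M06-2X/def2-TZVP//B3LYP-D3(BJ)/def2-SVP in the gas phase came out 6.0 kcal/mol too high. The product end of the path lies at a reaction energy of -26.8 kcal/mol in electronic energy between the minima at the two ends of the path at M06-2X/def2-TZVP//B3LYP-D3(BJ)/def2-SVP in the gas phase.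

There remains the question of how far the bonds have come at the saddle point. Throughout what follows, the charges are IAO charges and the bond orders are of Wiberg's kind, in the IAO basis, at B3LYP-D3(BJ)/def2-SVP. The analysis assigns a C6-O7 bond order of 0.49 at the transition state and an N1-C6 bond order of 0.66. In terms of progress, the two forming and breaking bonds have made 36% of their change in bond order on average. Along the path the bonds change in one stage, and the analysis returns a synchronicity of 0.82 at the transition state. Regarding the position of the saddle point along the path, the blind forecast that the transition state would be central does not hold: the transition state is early.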